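Two bonds concern us in `Fc1c(F)c(F)c([C:6]([O:4][CH2:9][CH:8]=[CH2:3])=[CH2:1])c(F)c1F>>Fc1c(F)c(F)c([C:6](=[O:4])[CH2:1][CH2:3][CH:8]=[CH2:9])c(F)c1F`: C1-C3, which forms, and O4-C9, which breaks. Let us read the left side slowly. O4 links C6 to the methylene carbon C9, and C9 carries C8, which is double-bonded to the methylene end C3. C6 bears a benzene ring with five fluorines and is double-bonded to the other methylene end, C1. So the two atoms that have to meet, C1 and C3, are both terminal carbons of double bonds. The drawing changes around them as well: C6-O4 rises to a double bond, C1-C6 drops to a single bond, C9-C8 rises to a double bond and C8-C3 drops to a single bond.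

As drawn, from left to right, this step is a Claisen-type [3,3]-sigmatropic rearrangement of an allyl vinyl or allyl aryl ether, sulfide or amine.

At the saddle point the reacting atoms C1, C6, O4, C9, C8 and C3 form a ring of six atoms, and the shape of that ring is a boat.

Now the questions for the board. How high is the saddle point? From which starting point do we count it? And what happens to that number when the geometries stay and the level of theory changes?

We need a convention for the energies. Let us agree: unless the sentence names something else, read every energy as electronic energy at ωB97M-V/def2-TZVP on geometries from B3LYP-D3(BJ)/def2-SVP in the gas phase and every barrier as measured from the reactant at its lowest located minimum.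

For this saddle point we write down a 33.9 kcal/mol barrier above the reactant at its lowest located minimum, in electronic energy at ωB97M-V/def2-TZVP//B3LYP-D3(BJ)/def2-SVP in the gas phase. A second starting point stands beside that one, the minimum at the reactant end of the path. Counted from there, the step has a 33.9 kcal/mol barrier above the minimum at the reactant end of the path, in electronic energy at ωB97M-V/def2-TZVP//B3LYP-D3(BJ)/def2-SVP in the gas phase.

Now we leave every geometry where it is and change the level of theory. Side by side, on the geometries optimised at B3LYP-D3(BJ)/def2-SVP, the saddle point's and those of the minima on both sides, the barrier in electronic energy above the reactant at its lowest located minimum in the gas phase comes to 27.4 kcal/mol at B3LYP-D3(BJ)/def2-SVP, 26.7 kcal/mol at B3LYP-D3(BJ)/def2-TZVP, 33.9 kcal/mol at M06-2X/6-311+G(d,p), 30.7 kcal/mol at PBE0-D3(BJ)/def2-SVP and 33.9 kcal/mol at ωB97M-V/def2-TZVP.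

We can also take the levels one at a time, each against the level that supplied the geometries. Going from B3LYP-D3(BJ)/def2-SVP to B3LYP-D3(BJ)/def2-TZVP//B3LYP-D3(BJ)/def2-SVP, in electronic energy in the gas phase, moves the barrier, counted from the reactant at its lowest located minimum, by 0.7 kcal/mol: the two values count as about the same. Next, going from B3LYP-D3(BJ)/def2-SVP to PBE0-D3(BJ)/def2-SVP//B3LYP-D3(BJ)/def2-SVP, in electronic energy in the gas phase, raises the barrier, counted from the reactant at its lowest located minimum, by 3.3 kcal/mol. Last, going from B3LYP-D3(BJ)/def2-SVP to M06-2X/6-311+G(d,p)//B3LYP-D3(BJ)/def2-SVP, in electronic energy in the gas phase, raises the barrier, counted from the reactant at its lowest located minimum, by 6.5 kcal/mol.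

Where does the step lead? It leads to the ketone `[CH2:9]=[CH:8][CH2:3][CH2:1][C:6](=[O:4])c1c(F)c(F)c(F)c(F)c1F`, with O4 double-bonded to C6 and C9 now the methylene end of a double bond to C8.

The step has a reaction energy of -19.5 kcal/mol between the minima at the two ends of the path, in electronic energy at B3LYP-D3(BJ)/def2-SVP in the gas phase. The same path has a reaction energy of -19.8 kcal/mol between the minima at the two ends of the path, in electronic energy at ωB97M-V/def2-TZVP//B3LYP-D3(BJ)/def2-SVP in the gas phase.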